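`Cl[C:4]#[N+:1][O-:8].COC[C:2](C(=O)OC)=[CH2:7]`

On the alkene of all five members, C2 carries an ester group and a methoxymethyl group, and C7 is a methylene end. This alkene, `C=C(COC)C(=O)OC`, is the same throughout. Its reacting partner is a nitrile oxide, drawn with C4 triply bonded to N1 and with O8 on N1. C4 carries the group that varies: chloro in `[O-][N+]#CCl`, hydrogen in `C#[N+][O-]`, trifluoromethyl in `[O-][N+]#CC(F)(F)F`, bromo in `[O-][N+]#CBr` and methyl in `CC#[N+][O-]`. The reaction of the chloro member, `Cl[C:4]#[N+:1][O-:8].COC[C:2](C(=O)OC)=[CH2:7]>>COC[C@@:2]1(C(=O)OC)[O:8][N:1]=[C:4](Cl)[CH2:7]1`, stands for all five. C4-C7 forms and O8-C2 forms in every member, and the reacting atoms make up a ring of five atoms at the transition state. In the drawn product, C4-N1 is a double bond and C7-C2 a single bond. The varied group stands directly on a reacting atom, at the end of the nitrile oxide remote from O8. Chloro and bromo place a halogen on C4, methyl and trifluoromethyl place a carbon group on it, and the hydrogen member stands alone.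

From the structures one would expect the ranking to turn on the group on C4. The forecaster reasoned that this group would act through the orbital energies of the dipole and the cost of bending it. The forecaster pictured the filled orbital of the dipole mixing with the empty orbital of the alkene as the strongest interaction. The forecaster assumed that a dipole with a low-lying empty orbital could also profit from the reverse interaction. The smallest group on C4 should bend most easily, and the forecaster expected that the hydrogen member would have the lowest barrier. The trifluoromethyl group was thought to pull down the empty orbital of the dipole, and the forecaster reasoned that this member would come second. Bromine and chlorine should also lower the orbitals of the dipole. The forecaster judged that bromine would bend more readily, and it reasoned that the bromo member would come third and the chloro member fourth. The methyl group should raise the empty orbital, and the forecaster expected that this member would have the highest barrier.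

For the numbers of the calculation, energies are given in electronic energy at ωB97M-V/def2-TZVP//B3LYP-D3(BJ)/def2-SVP in the gas phase, unless something else is named, and a barrier is counted from the separated molecules. As for the sequence of the five barriers, the blind forecast that the barriers would rise in the order the hydrogen member, the trifluoromethyl member, the bromo member, the chloro member and the methyl member does not hold: in rising order of the barrier in electronic energy above the separated molecules at ωB97M-V/def2-TZVP//B3LYP-D3(BJ)/def2-SVP in the gas phase: the chloro member, 7.0 kcal/mol; the trifluoromethyl member, 8.1 kcal/mol, and the bromo member, 8.3 kcal/mol, about the same; the methyl member, 10.9 kcal/mol; the hydrogen member, 12.1 kcal/mol. The five values cover a range of 5.1 kcal/mol between the lowest and the highest value of the barrier in electronic energy above the separated molecules at ωB97M-V/def2-TZVP//B3LYP-D3(BJ)/def2-SVP in the gas phase in the series.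

For the transition states, bond orders are Wiberg bond orders in the IAO basis and charges are IAO charges, at B3LYP-D3(BJ)/def2-SVP. The transition state is early in all five members. How far have the two new bonds come at this point? With a halogen on C4, on average the two forming bonds stand at 19% of their change in bond order at the transition state of the chloro member, and on average the two forming bonds stand at 21% of their change in bond order at the transition state of the bromo member. With a carbon group on C4, on average the two forming bonds stand at 22% of their change in bond order at the transition state of the trifluoromethyl member, and on average the two forming bonds stand at 25% of their change in bond order at the transition state of the methyl member. With hydrogen on C4, on average the two forming bonds stand at 24% of their change in bond order at the transition state of the hydrogen member.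

How evenly do the bond changes run? The two members with a halogen on C4 show a synchronicity of 0.76 at the transition state of the chloro member and a synchronicity of 0.76 at the transition state of the bromo member. The remaining members show a synchronicity of 0.72 at the transition state of the hydrogen member, a synchronicity of 0.75 at the transition state of the methyl member and a synchronicity of 0.69 at the transition state of the trifluoromethyl member.

The atom that carries the varied group is next. At C4 the transition states hold -0.05 e on C4 at the transition state of the chloro member, -0.12 e on C4 at the transition state of the bromo member and -0.13 e on C4 at the transition state of the hydrogen member. The other two members hold -0.03 e on C4 at the transition state of the trifluoromethyl member and 0.05 e on C4 at the transition state of the methyl member. Does the charge on C4 go along with the barrier here?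

Among the five members, in four of the seven pairs that differ in both, the lower barrier in electronic energy above the separated molecules at ωB97M-V/def2-TZVP//B3LYP-D3(BJ)/def2-SVP in the gas phase goes with the more positive charge on C4 at the transition state, in the other three with the more negative: the two do not go one way together; in two further pairs the barrier differs though that charge does not.

The two sides of the reaction come next. In rising order of the reaction energy in electronic energy between the separate, relaxed molecules of the two sides at ωB97M-V/def2-TZVP//B3LYP-D3(BJ)/def2-SVP in the gas phase: the chloro member, -60.3 kcal/mol; the bromo member, -57.3 kcal/mol; the trifluoromethyl member, -56.0 kcal/mol; the hydrogen member, -48.6 kcal/mol, and the methyl member, -48.6 kcal/mol, about the same. Does the reaction energy go along with the barrier here?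

Among the five members, in every pair that differs in both, the lower barrier in electronic energy above the separated molecules at ωB97M-V/def2-TZVP//B3LYP-D3(BJ)/def2-SVP in the gas phase goes with the lower reaction energy between the separate, relaxed molecules of the two sides; in one further pair the barrier differs though the reaction energy does not.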